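`[H]/N=[CH:7]\[N:3](N)/[C:4](C)=[N:5]\[H]`

What does it take to hand the carbon C7 from one nitrogen of an amidine unit to the other?

The step is `[H]/N=[CH:7]\[N:3](N)/[C:4](C)=[N:5]\[H]>>[H]/N=[CH:7]\[NH:5]/[C:4](C)=[N:3]/N`. In the reactant `[H]/N=[CH:7]\[N:3](N)/[C:4](C)=[N:5]\[H]`, N3 carries three heavy-atom neighbours: an amino group, the carbon C4 and the carbon C7. C7 bears one hydrogen and a double bond to an outer imine nitrogen. C4 bears a methyl group and is drawn with a double bond to N5, which holds one hydrogen.

Which bonds differ in the product `[H]/N=[CH:7]\[NH:5]/[C:4](C)=[N:3]/N`? There C7 is attached to N5, and N3 keeps only its amino group and C4. N5-C7 forms and C7-N3 breaks. In the drawings C4-N3 rises to a double bond, while N5-C4 drops to a single bond. N5 keeps its hydrogen on both sides.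

What ring do the reacting atoms close at the saddle point? C7, N3, C4 and N5 make a ring of four atoms, with C7 held between the two nitrogens.

How long are the two bonds to C7 there? The calculation gives a clear reading: N5-C7 at the transition state, 1.78 Å, and C7-N3, 1.78 Å, are about the same.

Do the bond orders tell the same tale as the lengths? A word on terms: by bond order is meant the Wiberg bond order in the IAO basis, by charge the IAO charge, at B3LYP-D3(BJ)/def2-SVP on the data set's geometries. The calculation gives a bond order of 0.57 for N5-C7 at the transition state and a bond order of 0.54 for C7-N3. On the comparison of the two, C7-N3 and N5-C7 are about equally far along at the transition state.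

What of the two bonds from C4 to the nitrogens? The calculation gives a bond order of 1.44 for C4-N3 at the transition state and a bond order of 1.42 for N5-C4.

Where does the saddle point stand between the two sides? By the calculation, on average the two forming and breaking bonds stand at 50% of their change in bond order, and the saddle point is central.

How is charge spread over the three atoms that exchange bonds? The calculation puts a charge of 0.16 e on C7 at the transition state, a charge of -0.18 e on N3 and a charge of -0.42 e on N5.

How high is the barrier for this four-membered arrangement? The convention comes before any energy: unless something else is named, an energy here is an electronic energy at B3LYP-D3/TZVP in the gas phase, and a barrier is counted from the reactant as the data set optimised it on its own. The energies are the RGD1 data set's own, at B3LYP-D3/TZVP; the set assigned the saddle point to this reaction with a trained classifier and reports no path followed from it at a DFT level; bond orders and charges are ours, at B3LYP-D3(BJ)/def2-SVP on the data set's geometries. The calculation gives a barrier of 44.8 kcal/mol in electronic energy at B3LYP-D3/TZVP in the gas phase (above the reactant as the data set optimised it on its own).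

How do the two sides compare in energy? The calculation gives a reaction energy of -1.2 kcal/mol in electronic energy at B3LYP-D3/TZVP in the gas phase (between the molecules of the two sides, each as the data set optimised it on its own).

And the way back? For the reverse reaction the calculation gives a reverse barrier of 46.0 kcal/mol in electronic energy at B3LYP-D3/TZVP in the gas phase (above the product as the data set optimised it on its own).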